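Start with the drawn reactant, `C[c:3]1[nH][c:9](=O)[o:6][c:7]1O`. It is a five-membered ring, and the labels of path 4, `C[c:3]1[c:7](O)o[c:9](=O)[nH:1]1`, add the ring nitrogen N1. C3 carries a methyl group and is bonded to N1 and C7. C7 carries a hydroxyl group and is bonded to the ring oxygen O6. C9 is a carbonyl carbon, bonded to both N1 and O6.

Which bonds can change? In path 1, `C[c:3]1[nH][c:9](=O)[o:6][c:7]1O>>C[C:3]1([C:7](O)=[O:6])N[C:9]1=O`, C9-C3 forms and C9-O6 breaks. C7-O6 rises to a double bond and C7-C3 drops to a single bond. The product, `C[C:3]1([C:7](=[O:6])O)N[C:9]1=O`, has a three-membered ring of C3, the nitrogen and C9, with an acid group on C3.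

Paths 3 and 2 make and break the same bonds. Their products are drawn as mirror images, with opposite stereo marks at C3: `C[C@]1(C(=O)O)NC1=O` for path 3 and `C[C@@]1(C(=O)O)NC1=O` for path 2. Path 1 leaves that centre unassigned. These three paths are one and the same reaction, which gives both enantiomers, and any gap between their numbers comes only from the shapes of the structures computed, not from the hand or stereo mark drawn.

Path 4, `C[c:3]1[c:7](O)o[c:9](=O)[nH:1]1>>[H]/[N:1]=[C:3](\C)[C:7]1(O)O[C:9]1=O`, goes the other way round the ring. C9-C7 forms and N1-C9 breaks. N1-C3 rises to a double bond and C7-C3 drops to a single bond. The product, `[H]/[N:1]=[C:3](\C)[C:7]1(O)O[C:9]1=O`, has a three-membered ring of C7, the former ring oxygen and C9, with the hydroxyl group on C7 and an imine on C3.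

What would the structures lead one to expect? Paths 1, 2 and 3 should have essentially equal barriers. The forecaster reasoned that the three would differ only in the configuration drawn at the new centre C3. The forecaster thought that any order among them would come from how the methyl and acid groups settle around C3. The forecaster expected that path 3 would lie marginally lowest in a near tie, then path 2 and path 1. The forecaster expected that path 4 would lie clearly above them. The forecaster reasoned that N1-C9 would be harder to cleave than C9-O6 and that oxygen would be the better leaving partner. The forecaster argued that C7 would be forced into an electronically poor ring and that the nitrogen would end as a free imine.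

Energies are given in electronic energy at ωB97M-V/def2-TZVP//B3LYP-D3(BJ)/def2-SVP in the gas phase, unless something else is named, and a barrier is counted from the minimum at the reactant end of the path. The blind forecast that the barriers would rise in the order path 3, path 2, path 1 and path 4 holds as far as the calculation tells them apart: in rising order of the barrier in electronic energy above the minimum at the reactant end of the path at ωB97M-V/def2-TZVP//B3LYP-D3(BJ)/def2-SVP in the gas phase: path 1, 49.2 kcal/mol, and path 2, 49.2 kcal/mol, and path 3, 49.2 kcal/mol, about the same; path 4, 81.6 kcal/mol.

Now the saddle points. The bond orders are of Wiberg's kind, in the IAO basis and the charges are IAO charges, at B3LYP-D3(BJ)/def2-SVP. At each transition state the reacting atoms form a ring of four atoms. The transition state is central in all four paths. Path 1 shows lengths of 2.17 Å for C9-C3 and 2.21 Å for C9-O6 at the transition state of path 1. Path 4 shows lengths of 1.85 Å for C9-C7 and 1.96 Å for N1-C9 at the transition state of path 4. Path 3 shows lengths of 2.17 Å for C9-C3 and 2.21 Å for C9-O6 at the transition state of path 3. Path 2 shows lengths of 2.17 Å for C9-C3 and 2.21 Å for C9-O6 at the transition state of path 2.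

How do the two calculations drawn with mirror-image products compare? The barrier in electronic energy above the minimum at the reactant end of the path at ωB97M-V/def2-TZVP//B3LYP-D3(BJ)/def2-SVP in the gas phase of path 3 and that of path 2 lie 0.0 kcal/mol apart, which counts as about the same. Path 2 and path 3 are the same reaction, so there is no winner to name. Path 1 beside path 2 comes next: the barrier in electronic energy above the minimum at the reactant end of the path at ωB97M-V/def2-TZVP//B3LYP-D3(BJ)/def2-SVP in the gas phase of path 2 and that of path 1 lie 0.0 kcal/mol apart, which counts as about the same. And path 4 beside path 2? The barrier in electronic energy above the minimum at the reactant end of the path at ωB97M-V/def2-TZVP//B3LYP-D3(BJ)/def2-SVP in the gas phase of path 4 lies 32.4 kcal/mol above that of path 2. Across the series the calculation comes to a range of 32.4 kcal/mol between the lowest and the highest value of the barrier in electronic energy above the minimum at the reactant end of the path at ωB97M-V/def2-TZVP//B3LYP-D3(BJ)/def2-SVP in the gas phase in the series.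

Within each saddle point, how do the forming and the breaking bond stand to each other? At the transition state of path 1, C9-C3 is less advanced than C9-O6. At the transition state of path 4, C9-C7 is less advanced than N1-C9. At the transition state of path 3, C9-C3 is less advanced than C9-O6. C9-O6 is further along than C9-C3 at the transition state of path 2.

Where does the charge sit? Path 1 carries a charge of 0.60 e on C9 at the transition state of path 1, a charge of -0.56 e on O6 and a charge of -0.15 e on C3. Path 4 carries a charge of 0.58 e on C9 at the transition state of path 4, a charge of -0.41 e on N1 and a charge of 0.13 e on C7.

Where do the products stand against the reactant? In rising order of the reaction energy in electronic energy between the minima at the two ends of the path at ωB97M-V/def2-TZVP//B3LYP-D3(BJ)/def2-SVP in the gas phase: path 1, 20.1 kcal/mol, and path 2, 20.1 kcal/mol, and path 3, 20.1 kcal/mol, about the same; path 4, 38.7 kcal/mol.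

And with the method of the geometry optimisation? Path 1 has a barrier of 48.9 kcal/mol in electronic energy above the minimum at the reactant end of the path at B3LYP-D3(BJ)/def2-SVP in the gas phase on path 1. Path 4 has a barrier of 83.4 kcal/mol in electronic energy above the minimum at the reactant end of the path at B3LYP-D3(BJ)/def2-SVP in the gas phase on path 4.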